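`C1CC1[NH2+:7][BH3-:4].CC(C)[N:1]=[CH2:2]>>C1CC1[NH:7][BH2:4].CC(C)[NH:1][CH3:2]`

`C1CC1[NH2+:7][BH3-:4].N#CC[N:1]=[CH2:2]>>C1CC1[NH:7][BH2:4].N#CC[NH:1][CH3:2]`

One class holds both reactions shown: taken from left to right as drawn, either one is a transfer of two hydrogens from an amine borane to an imine.

One swap between the two: the group on N1 is an isopropyl group in the isopropyl member and a cyanomethyl group in the cyanomethyl member. Left-hand side, both members: the amine borane, with N7 carrying the cyclopropyl ring, H7 and B4, a formal plus on N7, a formal minus on B4, and H4 on B4; beside it the imine, with N1 double-bonded to C2, a methylene end. Right-hand side, both members: two neutral molecules. One has N7 bonded to B4 and the cyclopropyl ring, with H7 and H4 gone from it. The other is an amine, with the former H7 on N1 and the former H4 on C2, which is now a methyl carbon. New on the right: H7-N1 and H4-C2. Gone from the left: H7-N7 and B4-H4. C2-N1 drops to a single bond. The changed group sits directly on N1, an atom whose bonds change, on both sides of each reaction. In the isopropyl member, N1 bears a carbon with two methyl groups; in the cyanomethyl member, it bears a methylene carbon, and the cyano group stands on that carbon, one carbon away from N1.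

For both members the reaction energy is taken between the separate, relaxed molecules of the two sides, right-hand side less left-hand side; lower means more negative or less positive, and a lower member is named only where the two differ by more than 1.0 kcal/mol; the four reaction energies are computed at B3LYP-D3(BJ)/def2-SVP for the gas phase; the four numbers rest on the structures optimised at B3LYP-D3(BJ)/def2-SVP, on which the harmonic frequencies are computed at the same level; the conditions behind a free energy are an ideal gas at 1 atm for each molecule, and 298.15 K. Taken in electronic energy, the reaction energy is -29.7 kcal/mol in the isopropyl member's case and -34.7 kcal/mol in the cyanomethyl member's: a difference of 5.0 kcal/mol, and the cyanomethyl member lies lower. For the reaction energy in free energy the calculation returns -28.1 kcal/mol for the isopropyl member and -32.9 kcal/mol for the cyanomethyl member; the difference comes to 4.8 kcal/mol, and the lower value belongs to the cyanomethyl member. The cyanomethyl member's reaction energy less the isopropyl member's equals the energy of an exchange on paper, in which the cyanomethyl member's reaction runs forwards and the isopropyl member's backwards. The step from electronic energy to free energy changes the reaction energy of the isopropyl member by +1.6 kcal/mol and that of the cyanomethyl member by +1.8 kcal/mol; the difference reads -5.0 kcal/mol in electronic energy and -4.8 kcal/mol in free energy and so changes by 0.2 kcal/mol. The count for this class covers 152 pairs built from 126 reactions: this change of the kind of energy shifts a reaction energy by 2.0 kcal/mol and the difference within a pair by 0.4 kcal/mol, median sizes; in eight pairs out of ten the difference changes by at most 0.8 kcal/mol; a lower member can be named in electronic energy in 96 pairs: in free energy the same member is lower in 84, the other in none, and the call is too close in 12; this pair is one of the pairs counted for the class. Looking ahead to the next pair of this class, no correction is applied: the difference in electronic energy is taken over in free energy, and eight times out of ten that misses by 0.8 kcal/mol or less; of the 96 ranked pairs the ranking survives in 84; single reaction energies are shifted at least twice as much, 2.0 kcal/mol against 0.4 kcal/mol in the median; the 0.8 kcal/mol reflects how the differences scatter, not how accurate the harmonic treatment is. Carried over unchanged, this pair's difference would be off by 0.2 kcal/mol, within the 0.8 kcal/mol allowed; and the cyanomethyl member keeps the lower reaction energy from electronic energy to free energy.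

How often such an estimate holds was counted on some computed cases of the class; for further cases it may hold less often.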